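Which bonds have to be made and broken in `C[Si](C)(C)C[C@:5]1(C)[CH:7]=[CH:9][O:2]1>>C[Si](C)(C)C/[C:5](C)=[CH:7]/[CH:9]=[O:2]`?

The step drawn here, read from left to right, is a four-electron ring opening of a 2H-oxete.

One bond has to be broken, O2-C5. Three further bonds change their order: O2-C9 rises to a double bond, C7-C5 rises to a double bond, and C9-C7 drops to a single bond. Every one of these four bonds joins atoms that are already bonded in the reactant, or that were bonded there and part, and the step forms no bond between atoms that start unjoined.

Now let us go through the reactant slowly. It is one neutral molecule built around a four-membered ring of three carbons and one oxygen. C5 is the saturated ring carbon, bonded to O2 and C7 inside the ring. Outside the ring it carries a methyl group and a trimethylsilylmethyl group, so four different groups surround it and C5 is a stereocentre as drawn. The methylene carbon of that second group links C5 to the silicon, which bears three methyl groups. None of the bonds around the silicon stands among the bonds that change. C7 and C9 are the two ring carbons joined by the double bond, and each bears one hydrogen. C9 is also bonded to O2, which places the oxygen between C9 and C5 in the ring.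

The product is an open chain with an aldehyde at one end: C9 bears its hydrogen and a carbonyl oxygen, O2. The new C7-C5 double bond has C9 cis to the methyl group and trans to the trimethylsilylmethyl group, as drawn.

Both barriers count from the reactant at its lowest located minimum, at B3LYP-D3(BJ)/def2-SVP in the gas phase, with geometries and harmonic frequencies of that level; in this class one molecule passes through the saddle point.

The energy that vibrations keep at absolute zero, the zero-point energy, differs between starting point and saddle point: that difference is added.

The barrier goes from 14.8 kcal/mol in electronic energy to 13.5 kcal/mol with zero-point energy: by -1.3 kcal/mol.

Four in five of 212 counted reactions of the class show a correction from -2.0 kcal/mol to -1.3 kcal/mol, median -1.8 kcal/mol.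

A margin of 0.5 kcal/mol around the electronic barrier less 1.8 kcal/mol took in at least four in five of these reactions: keep it for a further reaction.

Here: 13.0 kcal/mol with the median correction, 13.5 kcal/mol by the calculation: 0.5 kcal/mol apart, inside the margin.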